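The forecaster reasoned from `O=CC[N:2]1CCCC1.COC(=O)[CH2:7][Cl:9]>>COC(=O)[CH2:7][N+:2]1(CC=O)CCCC1.[Cl-:9]` that the ring nitrogen would attack the carbon bearing chlorine and push chloride out in one movement. As drawn, from left to right, this step is a Menshutkin reaction (an amine with an alkyl halide). Before anything is weighed, the drawing has to be read with care. Partner A is `O=CC[N:2]1CCCC1`, which bears N2, and partner B is `COC(=O)[CH2:7][Cl:9]`, which bears C7 and Cl9. Partner A holds a five-membered ring of four carbons and one nitrogen, and a two-carbon arm on that nitrogen ends in an aldehyde. In partner B, C7 stands between the ester group and Cl9. N2-C7 forms and C7-Cl9 breaks, which leaves a positively charged nitrogen and a free chloride ion.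

The forecaster argued that the neighbouring ester group should make C7 easier to attack. It thought the aldehyde arm would draw some electron density away and slightly weaken the nitrogen as a nucleophile. From these two influences the barrier was expected to be that of an amine meeting an activated primary chloride in a polar medium. The forecaster pictured the carbon-chlorine bond stretched beyond its normal length and the carbon-nitrogen bond still long. It concluded that the transition state should be central, since both changes would be substantially advanced and neither complete.

What has to be known first? Is there any intermediate to look for at all? The path has a single stage. So everything turns on one saddle point, and its geometry comes next. How straight is the approach? The optimised structure has an angle N2-C7-Cl9 of 172° at the transition state. How long is the bond being made? At that same point the calculation shows an N2-C7 distance of 2.23 Å at the transition state. The forecast of 2.05 Å for N2-C7 came out 0.18 Å too short. For scale, the path ends with an N2-C7 distance of 1.50 Å at the product end of the path. And the bond being broken? The path opens with a C7-Cl9 distance of 1.83 Å at the reactant end of the path, and the saddle point has a C7-Cl9 distance of 2.27 Å at the transition state. The forecast of 2.35 Å for C7-Cl9 came out 0.08 Å too long, which counts as a hit.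

Distances alone leave open how much bonding remains, so a second measure is needed. The charges are IAO charges and the bond orders are of Wiberg's kind, in the IAO basis, at B3LYP-D3(BJ)/ma-def2-SVP (with p functions on hydrogen). The saddle point carries N2-C7 with a bond order of 0.32 at the transition state and C7-Cl9 with a bond order of 0.49. N2-C7 has covered 33% of the way to its product bond order, and C7-Cl9 has covered 49% of the way to its product bond order. The two forming and breaking bonds have made 41% of their change in bond order on average, with a synchronicity of 0.81 at the transition state. The blind forecast that the transition state would be central holds: the transition state is central.

Where has the electron density gone by then? Cl9 shows a charge of -0.14 e on Cl9 at the reactant end of the path and a charge of -0.54 e on Cl9 at the transition state. Between the partners, partner A has given up 0.32 e of charge at the transition state, and partner B has taken up 0.32 e of charge at the transition state. Which pairing of frontier orbitals has the narrower gap? The gap from the HOMO of partner A to the LUMO of partner B at B3LYP-D3(BJ)/ma-def2-SVP (with p functions on hydrogen), 5.1 eV, is smaller than the gap from the HOMO of partner B to the LUMO of partner A at B3LYP-D3(BJ)/ma-def2-SVP (with p functions on hydrogen), 7.0 eV.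

What does reaching this geometry cost? Energies need their terms stated: unless something else is named, an energy here is an electronic energy at M06-2X/def2-TZVP on geometries from B3LYP-D3(BJ)/ma-def2-SVP (with p functions on hydrogen) in a conductor-like polarizable continuum model of acetonitrile, and a barrier is counted from the separated molecules; the geometries were optimised in that medium too. The electronic distortion energy of partner A at B3LYP-D3(BJ)/ma-def2-SVP (with p functions on hydrogen) in a conductor-like polarizable continuum model of acetonitrile, 2.2 kcal/mol, is smaller than that of partner B, 22.8 kcal/mol. Set against that cost is an electronic interaction energy of -19.7 kcal/mol between the two distorted partners at the transition state at B3LYP-D3(BJ)/ma-def2-SVP (with p functions on hydrogen) in a conductor-like polarizable continuum model of acetonitrile. How do the two sides of the reaction compare? The calculation places them at a reaction energy of -14.6 kcal/mol in electronic energy between the separate, relaxed molecules of the two sides at M06-2X/def2-TZVP//B3LYP-D3(BJ)/ma-def2-SVP (with p functions on hydrogen) in a conductor-like polarizable continuum model of acetonitrile. That leaves the height of the climb. One answer is a barrier of 5.4 kcal/mol in electronic energy above the separated molecules at B3LYP-D3(BJ)/ma-def2-SVP (with p functions on hydrogen) in a conductor-like polarizable continuum model of acetonitrile. The other answer is a barrier of 14.5 kcal/mol in electronic energy above the separated molecules at M06-2X/def2-TZVP//B3LYP-D3(BJ)/ma-def2-SVP (with p functions on hydrogen) in a conductor-like polarizable continuum model of acetonitrile. The blind forecast of 18.0 kcal/mol for the barrier in electronic energy above the separated molecules at M06-2X/def2-TZVP//B3LYP-D3(BJ)/ma-def2-SVP (with p functions on hydrogen) in a conductor-like polarizable continuum model of acetonitrile came out 3.5 kcal/mol too high.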